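How high is the barrier for this step? We put it on the board first: `[Rh+2:1]<-1<-2<-3<-4(<-[n:4]5c6cc(ccc6ncc5-c5[cH:5]cc(cc5)N(C)C)OCCF)(<-[cH]5[cH]4[cH]3[cH-]1[cH]25)[O:6]C(C)=[O:3]>>[Rh+2:1]<-1<-2<-3<-4<-5(<-[cH]6[cH]4[cH-]1[cH]3[cH]62)(<-[O:6]=C([OH:3])C)[c:5]1c(ccc(N(C)C)c1)-c1[n:4]5c2cc(OCCF)ccc2nc1`.

The step is a carbon-hydrogen cleavage at rhodium in which a bound carboxylate takes the hydrogen. Arrows mark ligand atoms that lend electrons to the metal, and arrows from neighbouring carbons stand for one side-on hold. Both energies and geometries were computed with a neural network potential named OrbMol v2. Reading the metal first, at the start Rh1 holds cyclopentadienyl and acetate. O6 is the acetate oxygen on the metal, and O3 is its partner. Rh1 also carries N4, the ring nitrogen of a quinoxaline, whose neighbouring ring carbon holds the aryl ring with C5. That aryl ring has a dimethylamino group para to the quinoxaline link and meta to C5, and a fluoroethoxy arm sits out on the benzo ring of the quinoxaline. Though it is not drawn, at the start C5 is in contact with Rh1. As drawn, Rh1-C5 and H5-O3 form, and C5-H5 breaks. The new bond completes a five-membered ring of Rh1, N4, two carbons and C5, and at the end acetic acid stays on Rh1 through O6. The complex carries one positive charge, and the counterion was left out. This is one step of the cycle, from a complex taken as formed.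

A forecaster who had the structures, the kind of step and a remark on the starting form, and no number, reasoned that C5 already leaned toward the metal with O3 poised near H5, so much of the cost of bringing the ortho bond to the metal had been paid and the remaining barrier should be modest. The positive charge and the small, unsubstituted ring made the metal electrophilic and open, which pointed the forecaster to a compact, early-to-central saddle point. The dimethylamino group, meta to C5, seemed to give little direct push at that carbon while enriching the ring overall, the fluoroethoxy arm looked too remote to matter, and the five-membered chelate appeared to carry only mild strain. At the transition state the forecaster pictured the metal-carbon bond as nearly formed, with H5 roughly midway between C5 and O3 and C5-H5 clearly stretched. The product, in this reading, traded a metal-acetate bond and a carbon-hydrogen bond for a metal-aryl bond and an oxygen-hydrogen bond. With no charge separation in the gas phase, that exchange looked close to balanced, and the strong chelate gave it a slight downhill tilt.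

OrbMol v2 was fitted to ωB97M-V/def2-TZVPD, and a small network trained at this level on like steps corrected the electronic energies. Electronic energies hold no zero-point energy, and a hydrogen moves in this step. Gas-phase electronic energy is meant, counted from the first minimum. The step costs a climb of 4.3 kcal/mol to the saddle point. The path was traced from a single starting conformer. The barrier starts from the form with a free carboxylate arm, not from the chelate. For the barrier the guess came to 9.5 kcal/mol, 5.2 kcal/mol too high. The step ends 17.1 kcal/mol below its start, and that leaves a return barrier of 21.4 kcal/mol. On end minus start the forecaster offered -2.5 kcal/mol, which is 14.6 kcal/mol too high.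

Now we walk the atoms through the step. At the start Rh1-C5 is 2.52 Å, at the transition state 2.20 Å, at the end 2.02 Å. For Rh1-C5 at the saddle the forecast stood at 2.19 Å, 0.01 Å too short. We follow the hydrogen next. C5-H5 passes from 1.09 Å at the start to 1.29 Å in the transition structure. The guess of 1.34 Å for C5-H5 at the saddle turned out 0.05 Å too long. H5-O3 is 1.40 Å at the saddle point and 0.98 Å at the end. The angle C5-H5-O3 is 162° at the transition state. The rest of the metal's hold comes last. Rh1-N4 stays at 2.08 Å throughout, and Rh1-O6 goes from 2.02 Å through 2.06 Å at the saddle point to 2.13 Å. The angle N4-Rh1-C5 goes from 78° at the saddle point to 79° at the end, and at the saddle point the angle O6-Rh1-C5 comes to 103°.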